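Which bonds change in the reaction below, between which atoms, and what sits at the reacting atoms?

In `CC(=O)OCc1ccc[c:3]([N+:6]#[C-:7])c1>>CC(=O)OCc1ccc[c:3]([C:7]#[N:6])c1`, the reacting atoms are C3, N6 and C7, and C3 is a carbon of a six-membered benzene ring. Its two neighbours in the ring each carry a hydrogen atom, and beyond one of them stands the ring carbon that bears the side chain. That side chain is a methylene group joined to the oxygen of an ester group, whose carbonyl carbon carries a methyl group. Four ring carbons carry a hydrogen atom each; C3 and the side-chain carbon carry none.

As drawn, from left to right, this step is a rearrangement of an isocyanide to a nitrile.

In the reactant, C3 is bonded to N6 and N6 to C7, so the isocyano group is attached to the ring through nitrogen. N6 carries a formal positive charge, C7 a formal negative charge, and a triple bond joins the two. C7 is the terminal atom of the group: N6 is its one neighbour, and it carries no hydrogen atom. Reactant and product hold the same atoms, so they are isomers. Two bonds change, both at C3 and both single as drawn: C3-C7 forms and C3-N6 breaks. The triple bond between N6 and C7 stands on both sides of the arrow, as do the side chain and the other five ring carbons. What is new in `CC(=O)OCc1ccc[c:3]([C:7]#[N:6])c1` is the C3-C7 bond: the ring carbon C3 now bears C7, N6 is the terminal atom of a cyano group, and the two formal charges are gone.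

Counted from the reactant at its lowest located minimum; in this class one molecule passes through the saddle point; all at B3LYP-D3(BJ)/def2-SVP in the gas phase, the geometries and harmonic frequencies too. The energy that vibrations keep at absolute zero, the zero-point energy, differs between starting point and saddle point: that difference is added. A correction of -1.6 kcal/mol leads from 42.1 kcal/mol in electronic energy to 40.5 kcal/mol with zero-point energy. 192 reactions counted for the class: a median correction of -1.6 kcal/mol, four in five between -1.8 kcal/mol and -1.6 kcal/mol. For a further reaction of the class: its electronic barrier less 1.6 kcal/mol, margin 0.2 kcal/mol: enough in at least four of five counted reactions. 42.1 kcal/mol less 1.6 kcal/mol leaves 40.5 kcal/mol; computed: 40.5 kcal/mol; the gap, 0.0 kcal/mol, lies inside the margin.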